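`[CH2:5]1[N:4]([c:7]2n(c(=O)nc(OCc3cc(F)c(Oc4ccc(Cl)c(c4)C(F)(F)F)c(c3)F)[cH:3]2)C)[CH2:9][CH2:1][CH:2]([CH3:8])[CH2:6]1`

The nitrogen N4 of a saturated ring is bonded to C7 of a pyrimidinone ring, and C7 has two neighbours in that ring: C3, which carries a hydrogen, and a ring nitrogen that bears a methyl group. Across the saturated ring, C2 carries the methyl carbon C8. Beyond C3, the pyrimidinone ring holds an ether oxygen that leads through a methylene group to a difluorophenyl ring, which in turn carries an aryloxy group with chlorine and trifluoromethyl substituents; these groups lie far from the moving part. The molecule is drawn here: `[CH2:5]1[N:4]([c:7]2n(c(=O)nc(OCc3cc(F)c(Oc4ccc(Cl)c(c4)C(F)(F)F)c(c3)F)[cH:3]2)C)[CH2:9][CH2:1][CH:2]([CH3:8])[CH2:6]1`. No bond forms or breaks: this is a piperidine ring moving out of its chair. The atoms C6-C5-N4-C9-C1-C2 make up that ring, with C5 and C9 as the methylene neighbours of N4 and C2 as the branch point that holds C8. The neural network potential OrbMol v2 supplied both energies and geometries. The drawing leaves several matters open. Where does C8 stand on C2 at the start? Which shape does the ring reach as it leaves the start? Does N4 keep its geometry through the motion, with its bonds to C5, C9 and C7? How far does the saturated ring stand out of the plane of the pyrimidinone ring about N4-C7? What energy does the passage cost, and where does it end? In the chair, C8 on C2 is equatorial. The ring begins as a chair and ends as a twist-boat. The sum of the three bond angles at N4 reads 350° at the top, against about 350° in the chair and about 345° in the twist-boat. The departure from flat about N4-C7 measures about 50° at the top. The potential imitates ωB97M-V in def2-TZVPD. The energies along this path come from the same calculation as the geometries. Energies are gas-phase electronic energy, counted from the starting minimum. The path from the chair crests at a saddle point 11.2 kcal/mol above the start. The path was followed from a single starting conformer. The step ends 7.1 kcal/mol above its start. The twist-boat sits behind a barrier of 4.1 kcal/mol for the way back. The step ends short of the other chair, which was not computed.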